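`c1ccc([C:7]#[N+:5][CH2-:1])cc1.Fc1cccc([C:9]#[CH:3])c1>>Fc1cccc([C:9]2=[CH:3][CH2:1][N:5]=[C:7]2c2ccccc2)c1`

`[CH:7]#[N+:5][CH2-:1].Fc1cccc([C:9]#[CH:3])c1>>Fc1cccc([C:9]2=[CH:3][CH2:1][N:5]=[CH:7]2)c1`

As drawn, from left to right, either reaction is a 1,3-dipolar cycloaddition of a nitrile ylide to an alkyne.

Both reactions share one partner, `[CH:3]#[C:9]c1cccc(F)c1`: a benzene ring with a fluorine and, meta to that fluorine, a terminal alkyne. The alkyne is C9 and C3, joined by a triple bond, with C9 on the ring and one hydrogen on C3. The other partner has the same core in both reactions, a chain of three atoms: C7, triple-bonded to the positively charged N5, and N5 singly bonded to C1, a methylene end with the negative charge. In both reactions two bonds form, C7-C9 and C1-C3, and none of the bonds drawn breaks. C9-C3 is drawn triple in the alkyne and double in the product, and C7-N5 likewise goes from triple to double. The three-atom chain and the two alkyne carbons close up into a ring. Each product is a neutral five-membered ring of four carbons and one nitrogen, with a carbon-nitrogen double bond and a carbon-carbon double bond, and the fluorinated benzene ring stays on it as a substituent. The one group that changes is the group on C7: the phenyl member has a phenyl ring there, the hydrogen member a plain hydrogen. C7 is itself a reacting atom, one that takes on a new bond. In the product of the phenyl member, the phenyl ring and the fluorinated ring stand on neighbouring ring atoms, C7 and C9; in the product of the hydrogen member, C7 keeps its hydrogen.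

Every barrier below is an electronic energy at B3LYP-D3(BJ)/def2-SVP; either member's barrier starts from the separated molecules; no structure is optimised anew in the solvent model: the geometries are the gas-phase ones; which barrier is the lower is said only for gaps over 1.0 kcal/mol. The phenyl member's barrier stands at 2.6 kcal/mol and the hydrogen member's at 6.6 kcal/mol in the gas phase; the phenyl member's is the lower by 4.0 kcal/mol. In a conductor-like polarizable continuum model of acetonitrile one finds a barrier of 4.3 kcal/mol for the phenyl member and of 8.2 kcal/mol for the hydrogen member: the two lie 3.9 kcal/mol apart, and the phenyl member has the lower barrier. With the change of medium the phenyl member's barrier moves by +1.7 kcal/mol and the hydrogen member's by +1.6 kcal/mol; with its sign, as the hydrogen member's barrier less the phenyl member's, the gap reads +4.0 kcal/mol and then +3.9 kcal/mol: a move of 0.1 kcal/mol. Over 136 counted pairs, made of 153 reactions of this class, the median size of a barrier's move is 1.8 kcal/mol, that of a gap's move 0.5 kcal/mol; 0.9 kcal/mol or less is the move of eight gaps in ten; of the 99 pairs whose gap is called in the gas phase, the order in the conductor-like model of acetonitrile is the same in 89, the reverse in none and too close to call in 10; this pair is one of those counted. With a further pair of the class in view, the gap in the conductor-like model of acetonitrile is estimated as the gap in the gas phase, plus or minus 0.9 kcal/mol in eight cases of ten; a single barrier is another matter: its median move, 1.8 kcal/mol, is at least twice the gap's, 0.5 kcal/mol; the 0.9 kcal/mol comes from the spread of the gaps' moves and says nothing of the error of the continuum model. For this pair the gap's move is 0.1 kcal/mol: within the 0.9 kcal/mol that covers eight cases of ten; and the order stands: the lower barrier is the phenyl member's in the gas phase and in the conductor-like model of acetonitrile.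

How often such an estimate holds was counted on some computed cases of the class; for further cases it may hold less often.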